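The case under discussion is the step `CC/[N:2]=[CH:7]/[C:6]1=[C:4]([CH3:1])CCC1>>CC[NH:2]/[CH:7]=[C:6]1/CCC[C:4]1=[CH2:1]`. The forecaster reasoned that the hydrogen H1 on the methyl carbon C1 would migrate along a chain of five atoms to the imine nitrogen N2. As drawn, from left to right, this step is a [1,5] sigmatropic shift of hydrogen from a methyl group, cis to the imine carbon and facing the lone pair of nitrogen, to the nitrogen of a 1-azadiene, giving a dienamine. As drawn, C4 carries the methyl group and C6 carries the imine arm, and these two carbons share the double bond of a five-membered ring. The nitrogen bears an ethyl group. The bond H1-C1 breaks and H1-N2 forms. C1-C4 and C6-C7 each rise to a double bond, while C4-C6 and C7-N2 each drop to a single bond.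

The forecaster reasoned that the hydrogen would have to travel through a cyclic array while both double bonds reorganised. The forecaster argued that this combined demand would fix the height of the barrier. The forecaster thought that the ring would help by holding the methyl group and the imine arm on one side. The forecaster judged that the dienamine would be slightly less stable than the conjugated imine, so the step should be mildly uphill. From that, the transition state would be expected to sit near the middle of the path. The forecaster pictured the hydrogen as shared between carbon and nitrogen at that point. The forecaster reasoned that the bond to nitrogen would be intrinsically shorter, and that the bond to carbon should be the more stretched of the pair. A nearly symmetric arrangement would be expected from these two lengths.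

Now the calculation. The level is M06-2X/def2-TZVP//B3LYP-D3(BJ)/def2-SVP in the gas phase, the energies are given in electronic energy and a barrier is counted from the reactant at its lowest located minimum, unless something else is named. The path runs in one stage, and the transition state on it has a single imaginary frequency of 1804i cm-1. Reaching that transition state costs a 33.6 kcal/mol barrier in electronic energy above the reactant at its lowest located minimum at M06-2X/def2-TZVP//B3LYP-D3(BJ)/def2-SVP in the gas phase. The blind forecast of 33.0 kcal/mol for the barrier in electronic energy above the reactant at its lowest located minimum at M06-2X/def2-TZVP//B3LYP-D3(BJ)/def2-SVP in the gas phase proved 0.6 kcal/mol too low, which counts as a hit. The step as a whole carries a reaction energy that comes to 7.4 kcal/mol in electronic energy between the reactant and the product, each at its lowest located minimum at M06-2X/def2-TZVP//B3LYP-D3(BJ)/def2-SVP in the gas phase.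

The geometry comes next. On the carbon side, the calculation starts from H1-C1 at 1.10 Å at the reactant end of the path. Then comes H1-C1 at 1.41 Å at the transition state, and the forecast of 1.40 Å for H1-C1 proved 0.01 Å too short, which counts as a hit. On the nitrogen side, the finished bond is H1-N2 at 1.02 Å at the product end of the path. Its computed counterpart on the way there is H1-N2 at 1.33 Å at the transition state, and the forecast of 1.32 Å for H1-N2 proved 0.01 Å too short, which counts as a hit.

The bond orders are of Wiberg's kind, in the IAO basis and the charges are IAO charges, at B3LYP-D3(BJ)/def2-SVP. The migrating hydrogen shows H1-C1 with a bond order of 0.44 at the transition state and H1-N2 with a bond order of 0.45. Along the chain stand C1-C4 with a bond order of 1.33 and C6-C7 with a bond order of 1.33. The same chain also holds C4-C6 with a bond order of 1.42 and C7-N2 with a bond order of 1.53. The migrating atom appears as H1 with a charge of 0.16 e at the reactant end of the path, then as H1 with a charge of 0.21 e at the transition state. The carbon it leaves appears as C1 with a charge of -0.40 e at the reactant end of the path, then as C1 with a charge of -0.47 e at the transition state. The nitrogen that receives it appears as N2 with a charge of -0.28 e at the reactant end of the path, then as N2 with a charge of -0.28 e at the transition state.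

How far has the shift come at the saddle of the path? H1-C1 has covered 53% of the way to its product bond order, and H1-N2 has covered 49% of the way to its product bond order. The two forming and breaking bonds have made 51% of their change in bond order on average, with a synchronicity of 0.96 at the transition state. At the transition state, H1-C1 and H1-N2 are about equally far along. The blind forecast that the transition state would be central holds: the transition state is central.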